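`COC(=O)c1ccc([CH2:5][CH2:7][O:2][CH:4]=[O:8])cc1>>COC(=O)c1ccc([CH:5]=[CH2:7])cc1.[O:2]=[CH:4][OH:8]`

`CC(C)O[CH2:5][CH2:7][O:2][CH:4]=[O:8]>>CC(C)O[CH:5]=[CH2:7].[O:2]=[CH:4][OH:8]`

Each of the two reactions drawn here, read from left to right, is an ester pyrolysis (syn elimination of an acid from a carboxylic or carbonic ester).

What stays the same in both reactions is the formate end of the molecule. C7 is a methylene carbon bonded to O2, O2 is bonded to the formyl carbon C4, and C4 carries the carbonyl oxygen O8. C7 is in turn bonded to C5, a second methylene carbon, and one of the two hydrogens on C5 is named H5. Each reactant is thus a formate ester of a primary alcohol.

The bond changes are common to both reactions. The C5-H5 bond breaks, the new H5-O8 bond forms, and C7-O2 breaks. C5-C7 rises to a double bond, O2-C4 rises to a double bond, and C4-O8 drops to a single bond. At the transition state, the reacting atoms form a ring of six atoms.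

The one group that is changed stands directly on C5, a reacting atom that loses H5. In the 4-(methoxycarbonyl)phenyl member, C5 is bonded to a carbon of a benzene ring, and the ring bears a methyl ester para to that position. In the isopropoxy member, C5 is bonded to the oxygen of an isopropyl ether.

Both reactions release formic acid, with the former H5 on O8. The alkene from the 4-(methoxycarbonyl)phenyl member is a styrene with the methoxycarbonyl group para to the vinyl group, and the alkene from the isopropoxy member is isopropyl vinyl ether.

Both members' barriers are counted from the reactant at its lowest located minimum; at 1.0 kcal/mol or less a gap counts as too close to call; each structure is optimised at B3LYP-D3(BJ)/def2-SVP, and the harmonic frequencies are computed on it at the same level; the barriers are given at B3LYP-D3(BJ)/def2-SVP, in the gas phase, all of them; a zero-point-corrected energy holds the electronic energy and the zero-point energy of the harmonic vibrations.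

The 4-(methoxycarbonyl)phenyl member's barrier stands at 45.1 kcal/mol and the isopropoxy member's at 51.0 kcal/mol in electronic energy; the 4-(methoxycarbonyl)phenyl member's is the lower by 5.9 kcal/mol.

In the zero-point-corrected energy one finds a barrier of 40.4 kcal/mol for the 4-(methoxycarbonyl)phenyl member and of 45.8 kcal/mol for the isopropoxy member: the 4-(methoxycarbonyl)phenyl member has the lower barrier, by 5.4 kcal/mol.

Between electronic energy and the zero-point-corrected energy the two barriers move by -4.7 kcal/mol (the 4-(methoxycarbonyl)phenyl member) and -5.2 kcal/mol (the isopropoxy member): the gap (the isopropoxy member's barrier less the 4-(methoxycarbonyl)phenyl member's) goes from +5.9 kcal/mol to +5.4 kcal/mol and so moves by 0.5 kcal/mol.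

For the 195 pairs counted in this class, which 216 reactions make up, the sizes of the moves have these medians: 4.5 kcal/mol for a barrier, 0.2 kcal/mol for a gap; for eight of ten gaps the move is 0.5 kcal/mol or less; the order that is called in electronic energy, in 136 pairs, stands in the zero-point-corrected energy in 132, is turned round in none and is too close to call in 4; the count takes in this pair too.

If a further pair of this class is in question, what the gap is in electronic energy serves as the estimate in the zero-point-corrected energy, and eight of ten stay within 0.5 kcal/mol of that; a single barrier is another matter: its median move, 4.5 kcal/mol, is at least twice the gap's, 0.2 kcal/mol; these numbers leave aside how near the harmonic treatment comes to the truth.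

Worked on this pair: a move of 0.5 kcal/mol, within the allowance of 0.5 kcal/mol; the pair's order holds: the 4-(methoxycarbonyl)phenyl member has the lower barrier in electronic energy and in the zero-point-corrected energy.

How often such an estimate holds was counted on some computed cases of the class; for further cases it may hold less often.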